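`C[C:2]#[N+:6][CH2-:7].C/[CH:8]=[CH:5]\OC(F)(F)F>>C[C:2]1=[N:6][CH2:7][C@H:8](C)[C@@H:5]1OC(F)(F)F`

`C[C:2]#[N+:6][CH2-:7].C/[CH:8]=[CH:5]\C(F)(F)F>>C[C:2]1=[N:6][CH2:7][C@H:8](C)[C@@H:5]1C(F)(F)F`

The pair shown is made of two reactions of a single class: each time, from left to right as drawn, a 1,3-dipolar cycloaddition of a nitrile ylide to an alkene.

The two members differ at one place: the trifluoromethoxy member has a trifluoromethoxy group on C5, and the trifluoromethyl member has a trifluoromethyl group there. The left-hand side of each reaction holds two separate molecules, the nitrile ylide `[CH2-:7][N+:6]#[C:2]C` and an alkene, `C/[CH:8]=[CH:5]\OC(F)(F)F` in the trifluoromethoxy member and `C/[CH:8]=[CH:5]\C(F)(F)F` in the trifluoromethyl member. The right-hand side holds one molecule, `C[C:2]1=[N:6][CH2:7][C@H:8](C)[C@@H:5]1OC(F)(F)F` in the trifluoromethoxy member and `C[C:2]1=[N:6][CH2:7][C@H:8](C)[C@@H:5]1C(F)(F)F` in the trifluoromethyl member. Its five-membered ring runs through C2, N6, C7, C8 and C5. In both reactions, the right-hand side has two bonds that the left-hand side lacks: C2-C5 forms, and C7-C8 forms. C5-C8 drops to a single bond. The triple bond at C2 appears as a double bond to N6 on the right-hand side, and the formal charges on N6 and C7 are gone. No pair of atoms bonded on the left-hand side stands unbonded on the right-hand side. The changed group is bonded to C5 on both sides: through its oxygen in the trifluoromethoxy member, through its own carbon in the trifluoromethyl member. On the left-hand side C5 is an alkene carbon; on the right-hand side it is the ring carbon joined to C2 and C8. The group stands on an atom whose bonds change, in both members.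

The structures of reactants and products were optimised once, in the gas phase, and both media use them; reaction energies are ranked with their signs, the more negative being the lower, and not ranked at 1.0 kcal/mol or less apart; what is compared throughout is the electronic reaction energy at B3LYP-D3(BJ)/def2-SVP; one definition serves both members: right-hand side less left-hand side, taken between the separate, relaxed molecules of the two sides. The reaction energies in the gas phase are -71.1 kcal/mol (the trifluoromethoxy member) and -73.7 kcal/mol (the trifluoromethyl member); the difference comes to 2.6 kcal/mol, and the lower value belongs to the trifluoromethyl member. The trifluoromethoxy member's reaction energy in a conductor-like polarizable continuum model of acetonitrile amounts to -71.0 kcal/mol, the trifluoromethyl member's to -73.0 kcal/mol: a difference of 2.0 kcal/mol, and the trifluoromethyl member lies lower. Subtracting the trifluoromethoxy member's reaction energy from the trifluoromethyl member's gives the energy of a formal exchange: the trifluoromethyl member's reaction forwards, the trifluoromethoxy member's backwards. The step from the gas phase to the conductor-like model of acetonitrile changes the reaction energy of the trifluoromethoxy member by +0.1 kcal/mol and that of the trifluoromethyl member by +0.7 kcal/mol; the difference reads -2.6 kcal/mol in the gas phase and -2.0 kcal/mol in the conductor-like model of acetonitrile and so changes by 0.6 kcal/mol. Within the class (328 counted pairs from 315 reactions), the median sizes are 0.5 kcal/mol for the shift of a reaction energy and 0.4 kcal/mol for the change of a difference; in eight pairs out of ten the change stays at 0.7 kcal/mol or less; ranking is possible in the gas phase for 225 pairs: in the conductor-like model of acetonitrile the ranking comes out the same in 216, opposite in none, too close to call in 9; this pair is one of the pairs counted for the class. On a further pair from this class, carry the difference in the gas phase over unchanged; eight times out of ten the difference in the conductor-like model of acetonitrile lies within 0.7 kcal/mol of that; in 216 of the 225 ranked pairs the lower member stays the same; a difference changes by 0.4 kcal/mol in the median, a reaction energy on its own shifts by 0.5 kcal/mol: more, though not twice as much; agreement between the two settings is counted; the accuracy of the continuum model is a separate matter. For this pair the rule is off by 0.6 kcal/mol, a miss within the 0.7 kcal/mol that covers eight pairs in ten; in the gas phase as in the conductor-like model of acetonitrile, the lower reaction energy belongs to the trifluoromethyl member.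

How often such an estimate holds was counted on some computed cases of the class; for further cases it may hold less often.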